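`CC(C)/[CH:2]=[CH:8]/[CH2:9][O:7][C:6]#[N:3]>>CC(C)[C@@H:2]([CH:8]=[CH2:9])[N:3]=[C:6]=[O:7]`

`COC/[CH:2]=[CH:8]/[CH2:9][O:7][C:6]#[N:3]>>COC[C@H:2]([CH:8]=[CH2:9])[N:3]=[C:6]=[O:7]`

Taken from left to right as drawn, the one reaction is a [3,3]-sigmatropic rearrangement of an allylic cyanate or thiocyanate to an isocyanate or isothiocyanate and so is the other.

The single change between the two structures is one group: an isopropyl group in the isopropyl member, a methoxymethyl group in the methoxymethyl member. On the left-hand side of each reaction stands an allylic cyanate: C2 is doubly bonded to C8, C8 carries the methylene carbon C9, and C9 is bonded to O7 of the cyanate group, whose C6 has a triple bond to N3. On the right-hand side stands an isocyanate: N3 is bonded to C2, the atoms N3, C6 and O7 are linked by two double bonds, and the carbon-carbon double bond joins C8 and C9 as a terminal vinyl group. The new bond is N3-C2; the bond that is gone is O7-C9. The changed group stands on C2 on both sides, on an atom whose bonds change.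

The four numbers rest on the structures optimised at B3LYP-D3(BJ)/def2-SVP; gas phase and electronic energy are common to the four reaction energies; reaction energies are ranked with their signs, the more negative being the lower, and not ranked at 1.0 kcal/mol or less apart; both reaction energies are defined alike: the difference between the reactant and the product, each at its lowest located minimum, with the left-hand side subtracted.

The isopropyl member has a reaction energy of -27.9 kcal/mol at B3LYP/def2-SVP, the methoxymethyl member one of -29.8 kcal/mol, so that the methoxymethyl member lies 1.9 kcal/mol lower.

At B3LYP-D3(BJ)/def2-SVP, -30.1 kcal/mol is computed as the reaction energy of the isopropyl member, -30.4 kcal/mol as that of the methoxymethyl member, 0.3 kcal/mol from each other: no lower member is named.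

The difference, the methoxymethyl member's reaction energy less the isopropyl member's, is what a formal exchange would cost or give: the methoxymethyl member's reaction forwards together with the isopropyl member's backwards.

From B3LYP/def2-SVP to B3LYP-D3(BJ)/def2-SVP, -2.2 kcal/mol is the shift of the isopropyl member's reaction energy and -0.6 kcal/mol that of the methoxymethyl member's: the difference goes from -1.9 kcal/mol to -0.3 kcal/mol, a change of 1.6 kcal/mol.

The count for this class covers 206 pairs built from 148 reactions: this change of level shifts a reaction energy by 1.0 kcal/mol and the difference within a pair by 0.7 kcal/mol, median sizes; in eight pairs out of ten the difference changes by at most 1.4 kcal/mol; a lower member can be named at B3LYP/def2-SVP in 144 pairs: at B3LYP-D3(BJ)/def2-SVP the same member is lower in 125, the other in none, and the call is too close in 19; this pair is part of that count.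

For a pair of the class that was not counted, the difference at B3LYP-D3(BJ)/def2-SVP can be put equal to the one at B3LYP/def2-SVP, a rule that is off by 1.4 kcal/mol or less eight times out of ten; of the 144 ranked pairs the ranking survives in 125; the 0.7 kcal/mol of a difference compares with 1.0 kcal/mol for a reaction energy on its own: larger, though not double; the accuracy of either level is not what these counts test.

Carried over unchanged, this pair's difference would be off by 1.6 kcal/mol, outside the 1.4 kcal/mol allowed; and a ranking is possible at B3LYP/def2-SVP (the methoxymethyl member lower) but not at B3LYP-D3(BJ)/def2-SVP.

How often such an estimate holds was counted on some computed cases of the class; for further cases it may hold less often.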